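`C1CC([C@@H]2C[C@@H:9]3[N:2]=[N:7][C@H:6]2[CH:5]=[N:1]3)C1`

The cyclobutyl group sits on the ring carbon next to C6, and a methylene links that carbon to C9, in the step as drawn: `C1CC([C@@H]2C[C@@H:9]3[N:2]=[N:7][C@H:6]2[CH:5]=[N:1]3)C1>>C1CC([C@@H]2C[CH:9]=[N:1][CH:5]=[CH:6]2)C1.[N:7]#[N:2]`. C6 and C9 are the two bridgeheads of the bicycle. C6 carries N7 and C5, while C9 carries N2, N1 and the methylene. Three two-atom bridges run between the bridgeheads: N2 and N7 joined by a double bond, C5 and N1 joined by a double bond, and the saturated pair of carbons with the cyclobutyl group on it. The drawing asks for C6-N7 and N2-C9 to break, and the two nitrogens leave as dinitrogen. The ring of the larger product has six members. In that ring, C6-C5 rises to a double bond and C9-N1 rises to a double bond, while N1-C5 drops to a single bond. As drawn, from left to right, this step is a retro-Diels-Alder loss of dinitrogen from the bicyclic adduct of an azine and an alkene.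

How high should the climb be? The forecaster reasoned that the azo bridge was a good leaving unit, since its double bond would become the triple bond of dinitrogen. The imine bridge should supply the unsaturated fragment for a cyclic shift of electrons. That cyclic path should cost less than breaking one carbon-nitrogen bond alone. The forecaster assumed that the new conjugation would ease the cost further. The forecaster expected the triple bond of dinitrogen and the conjugated product ring to outweigh the loss of the two carbon-nitrogen single bonds.

A chemist reading this result first has to settle which energy is being quoted. Energies are given in electronic energy at ωB97M-V/def2-TZVP//B3LYP-D3(BJ)/def2-SVP in the gas phase and a barrier is counted from the reactant at its lowest located minimum, unless something else is named. The bare climb comes out as a 12.0 kcal/mol barrier in electronic energy above the reactant at its lowest located minimum at ωB97M-V/def2-TZVP//B3LYP-D3(BJ)/def2-SVP in the gas phase. The blind forecast of 26.0 kcal/mol for the barrier in electronic energy above the reactant at its lowest located minimum at ωB97M-V/def2-TZVP//B3LYP-D3(BJ)/def2-SVP in the gas phase came out 14.0 kcal/mol too high.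

The same saddle point can be quoted in several ways. Zero-point energy is the vibrational energy that every molecule keeps even in its lowest state. With that term the step shows a 9.9 kcal/mol barrier in electronic energy with zero-point energy above the reactant at its lowest located minimum at ωB97M-V/def2-TZVP//B3LYP-D3(BJ)/def2-SVP in the gas phase. Going from electronic energy to electronic energy with zero-point energy at B3LYP-D3(BJ)/def2-SVP in the gas phase lowers the barrier, counted from the reactant at its lowest located minimum, by 2.1 kcal/mol. Enthalpy comes next, with a 10.2 kcal/mol barrier in enthalpy above the reactant at its lowest located minimum at ωB97M-V/def2-TZVP//B3LYP-D3(BJ)/def2-SVP in the gas phase. Going from electronic energy to enthalpy at B3LYP-D3(BJ)/def2-SVP in the gas phase lowers the barrier, counted from the reactant at its lowest located minimum, by 1.8 kcal/mol. The step then shows a 9.7 kcal/mol barrier in free energy (harmonic, 1 atm) above the reactant at its lowest located minimum at ωB97M-V/def2-TZVP//B3LYP-D3(BJ)/def2-SVP in the gas phase. Going from electronic energy to free energy (harmonic, 1 atm) at B3LYP-D3(BJ)/def2-SVP in the gas phase lowers the barrier, counted from the reactant at its lowest located minimum, by 2.3 kcal/mol. Treating the low modes separately gives a 9.7 kcal/mol barrier in free energy (low modes after Grimme, 1 atm) above the reactant at its lowest located minimum at ωB97M-V/def2-TZVP//B3LYP-D3(BJ)/def2-SVP in the gas phase. A change of standard state gives a 9.7 kcal/mol barrier in free energy (harmonic, 1 M) above the reactant at its lowest located minimum at ωB97M-V/def2-TZVP//B3LYP-D3(BJ)/def2-SVP in the gas phase. Both changes at once give a 9.7 kcal/mol barrier in free energy (low modes after Grimme, 1 M) above the reactant at its lowest located minimum at ωB97M-V/def2-TZVP//B3LYP-D3(BJ)/def2-SVP in the gas phase.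

Now the structures stay fixed and the method changes. One set of structures, the saddle point and the minima on both sides as optimised at B3LYP-D3(BJ)/def2-SVP, gives a barrier in electronic energy above the reactant at its lowest located minimum in the gas phase of 8.4 kcal/mol at B3LYP-D3(BJ)/def2-SVP, 8.1 kcal/mol at B3LYP/6-31G(d), 7.1 kcal/mol at B3LYP-D3(BJ)/def2-TZVP, 10.6 kcal/mol at M06-2X/def2-TZVP and 12.0 kcal/mol at ωB97M-V/def2-TZVP. Three of those methods can also be set against the one that made the geometries. To begin with, with B3LYP-D3(BJ)/def2-SVP as the reference, B3LYP/6-31G(d)//B3LYP-D3(BJ)/def2-SVP moves the barrier, counted from the reactant at its lowest located minimum, by no more than 0.3 kcal/mol, in electronic energy in the gas phase: the two values count as about the same. Next, with B3LYP-D3(BJ)/def2-SVP as the reference, B3LYP-D3(BJ)/def2-TZVP//B3LYP-D3(BJ)/def2-SVP gives a barrier, counted from the reactant at its lowest located minimum, that is 1.3 kcal/mol lower, in electronic energy in the gas phase. For the remaining one, with B3LYP-D3(BJ)/def2-SVP as the reference, M06-2X/def2-TZVP//B3LYP-D3(BJ)/def2-SVP gives a barrier, counted from the reactant at its lowest located minimum, that is 2.2 kcal/mol higher, in electronic energy in the gas phase.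

That leaves the question of where the step ends up. The path has a reaction energy of -34.6 kcal/mol in electronic energy between the minima at the two ends of the path at ωB97M-V/def2-TZVP//B3LYP-D3(BJ)/def2-SVP in the gas phase. It also has a reaction energy of -32.2 kcal/mol in electronic energy between the minima at the two ends of the path at B3LYP-D3(BJ)/def2-SVP in the gas phase. The step carries a reaction energy of -33.2 kcal/mol in electronic energy between the separate, relaxed molecules of the two sides at ωB97M-V/def2-TZVP//B3LYP-D3(BJ)/def2-SVP in the gas phase. The blind forecast of -46.0 kcal/mol for the reaction energy in electronic energy between the separate, relaxed molecules of the two sides at ωB97M-V/def2-TZVP//B3LYP-D3(BJ)/def2-SVP in the gas phase came out 12.8 kcal/mol too low.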